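The forecaster's first thought on seeing the structures went to the ring of six carbons in this step: `O=[C:10]1[C@@H:7]2[C:4](c3ccccc3)=[CH:11][C@H:2]([O:1]1)[CH:3]=[C:9]2CO>>O=[C:10]=[O:1].OC[c:9]1[cH:7][c:4](-c2ccccc2)[cH:11][cH:2][cH:3]1`. The step drawn here, read from left to right, is a retro-Diels-Alder loss of carbon dioxide from the bicyclic adduct of a 2-pyrone and an alkyne. What can be read off the drawing? The ring runs through C7, C4, C11, C2, C3 and C9, with a phenyl group on C4 and a hydroxymethyl group on C9. C4-C11 and C9-C3 are drawn as double bonds. A bridge of C10 and O1 links C7 to C2, and C10 also carries a carbonyl oxygen. Two bonds must go: C7-C10 breaks and C2-O1 breaks. The right side of the drawing shows carbon dioxide and the six ring carbons as a benzene ring.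

Where along the path would the saddle point lie? The forecaster reasoned that the new benzene ring and free carbon dioxide would supply a large driving force. It reasoned that the bonds would still have to stretch before that gain was felt. The forecaster judged that the transition state should be central. What of the two breaking bonds? The forecaster expected them to stretch unequally. It reasoned that C2-O1 would be the more polarised and the weaker bond. It argued that the lone pairs on O1 would assist the cleavage by developing into a carbon-oxygen double bond of carbon dioxide. It thought that C2 would gain from its allylic place beside C9-C3. The forecaster expected C2-O1 to lead relative to its starting length and to stay the shorter of the two, with C7-C10 lagging. And how high would the climb be? The forecaster reasoned that the two ring double bonds already in place and the benzene ring to be gained should ease it.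

What has to be known at the outset is where the two bonds start. The optimised structure has C7-C10 measuring 1.54 Å at the reactant end of the path and C2-O1 measuring 1.47 Å. How stretched is the carbon-carbon bond at the saddle point? The calculation finds C7-C10 measuring 1.68 Å at the transition state. The forecast of 2.25 Å for C7-C10 is 0.57 Å longer than the calculated value. And the carbon-oxygen bond? The same structure has C2-O1 measuring 1.93 Å. The forecast of 2.05 Å for C2-O1 is 0.12 Å longer than the calculated value and counts as a hit. The forecast that C2-O1 would stay the shorter of the two bonds does not hold: it is the longer at the transition state.

How much of each bond survives there? Charges are IAO charges and bond orders are Wiberg bond orders in the IAO basis, at B3LYP-D3(BJ)/def2-SVP. The two breaking bonds show a bond order of 0.72 for C7-C10 at the transition state and a bond order of 0.46 for C2-O1. The ring bonds drawn double show a bond order of 1.64 for C4-C11 and a bond order of 1.70 for C9-C3. On the bridge there is a bond order of 1.39 for O1-C10. How far has each breaking bond come between the two ends of the path? C7-C10 has made 21% of its change in bond order, and C2-O1 has made 48% of its change in bond order. The two breaking bonds have made 34% of their change in bond order on average. The blind forecast that the transition state would be central does not hold: the transition state is early. How many stages does the path pass through? The path runs in one stage.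

Now the energy. The level is ωB97M-V/def2-TZVP//B3LYP-D3(BJ)/def2-SVP in the gas phase and the energies are given in electronic energy, unless something else is named; a barrier is counted from the minimum at the reactant end of the path. Between the two ends of the path, the calculation places a reaction energy of -47.5 kcal/mol in electronic energy between the minima at the two ends of the path at ωB97M-V/def2-TZVP//B3LYP-D3(BJ)/def2-SVP in the gas phase. Does a continuum medium move the climb? Going from the gas phase to the SMD (solvation model based on density) continuum model of acetonitrile at B3LYP-D3(BJ)/def2-SVP, in electronic energy, moves the barrier, counted from the reactant at its lowest located minimum, by 0.4 kcal/mol, which counts as about the same. Going from the gas phase to the SMD (solvation model based on density) continuum model of toluene at B3LYP-D3(BJ)/def2-SVP, in electronic energy, moves the barrier, counted from the reactant at its lowest located minimum, by 0.3 kcal/mol, which counts as about the same. One question remains: how high is the climb across the functionals? Keeping the structures of the saddle point and of the minima on both sides as B3LYP-D3(BJ)/def2-SVP gave them, the barrier in electronic energy above the minimum at the reactant end of the path in the gas phase is 11.4 kcal/mol at B3LYP-D3(BJ)/def2-SVP, 17.0 kcal/mol at M06-2X/6-311+G(d,p), 17.1 kcal/mol at M06-2X/def2-TZVP, 15.0 kcal/mol at PBE0-D3(BJ)/def2-SVP and 16.4 kcal/mol at ωB97M-V/def2-TZVP. The blind forecast of 28.0 kcal/mol for the barrier in electronic energy above the minimum at the reactant end of the path at ωB97M-V/def2-TZVP//B3LYP-D3(BJ)/def2-SVP in the gas phase lies 11.6 kcal/mol over the calculated value.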